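Start with what sits on the reacting atoms. In `Cl[C:8]#[N+:4][O-:3]` the carbon C8 carries a chlorine and is joined to N4, which bears the oxide oxygen O3. In `CC/[CH:5]=[CH:6]\C` the alkene carbon C5 carries an ethyl group and C6 a methyl group, both on one side of the double bond. The product `CC[C@@H:5]1[O:3][N:4]=[C:8](Cl)[C@@H:6]1C` is a five-membered ring. The new bonds are C8-C6 and O3-C5, and the two alkyl groups end up on neighbouring ring carbons.

The forecaster reasoned that additions of this kind to plain alkenes would go with moderate ease. It thought the chlorine should pull electron density from the dipole, which would help with a nucleophilic partner. The forecaster judged the internal dialkyl alkene to be only mildly nucleophilic, and it expected the substituents on both alkene carbons to push the barrier up relative to a terminal alkene. Bending the linear dipole was also expected to cost energy. For the reaction energy, the forecaster argued that trading two pi bonds for two sigma bonds should release a lot of energy. It expected the neighbouring methyl and ethyl groups in the ring to take a small amount of that back.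

Now a convention is needed: barriers are counted from the separated molecules; unless something else is named they are given in electronic energy, in the gas phase, at ωB97M-V/def2-TZVP//B3LYP-D3(BJ)/def2-SVP. For this saddle point the calculation finds an 8.8 kcal/mol barrier in electronic energy above the separated molecules at ωB97M-V/def2-TZVP//B3LYP-D3(BJ)/def2-SVP in the gas phase. On the height of the climb, the blind forecast of 14.0 kcal/mol for the barrier in electronic energy above the separated molecules at ωB97M-V/def2-TZVP//B3LYP-D3(BJ)/def2-SVP in the gas phase came out 5.2 kcal/mol too high. The blind forecast of -45.0 kcal/mol for the reaction energy in electronic energy between the separate, relaxed molecules of the two sides at ωB97M-V/def2-TZVP//B3LYP-D3(BJ)/def2-SVP in the gas phase came out 17.9 kcal/mol too high.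

That bare number is one of several ways to quote the same saddle point. Zero-point energy is the vibrational energy that a molecule keeps even in its lowest state. With it included one gets a 9.5 kcal/mol barrier in electronic energy with zero-point energy above the separated molecules at ωB97M-V/def2-TZVP//B3LYP-D3(BJ)/def2-SVP in the gas phase. The next kind is an 8.6 kcal/mol barrier in enthalpy above the separated molecules at ωB97M-V/def2-TZVP//B3LYP-D3(BJ)/def2-SVP in the gas phase. Free energy is another matter: going from electronic energy to free energy (harmonic, 1 atm) at B3LYP-D3(BJ)/def2-SVP in the gas phase raises the barrier, counted from the separated molecules, by 14.1 kcal/mol. Quoted in full, that is a 22.9 kcal/mol barrier in free energy (harmonic, 1 atm) above the separated molecules at ωB97M-V/def2-TZVP//B3LYP-D3(BJ)/def2-SVP in the gas phase. Treating the low modes differently yields a 21.9 kcal/mol barrier in free energy (low modes after Grimme, 1 atm) above the separated molecules at ωB97M-V/def2-TZVP//B3LYP-D3(BJ)/def2-SVP in the gas phase. Changing the standard state of the harmonic value leaves a 21.0 kcal/mol barrier in free energy (harmonic, 1 M) above the separated molecules at ωB97M-V/def2-TZVP//B3LYP-D3(BJ)/def2-SVP in the gas phase.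

Then the method, on unchanged geometries: the barrier in electronic energy above the separated molecules in the gas phase, always with the saddle point and the minima on both sides as optimised at B3LYP-D3(BJ)/def2-SVP, comes to 3.7 kcal/mol at B3LYP-D3(BJ)/def2-SVP, 8.8 kcal/mol at B3LYP/6-31G(d), 7.5 kcal/mol at M06-2X/6-31G(d), 11.5 kcal/mol at M06-2X/def2-TZVP and 8.8 kcal/mol at ωB97M-V/def2-TZVP. Against the geometry's own method, set against B3LYP-D3(BJ)/def2-SVP, M06-2X/def2-TZVP//B3LYP-D3(BJ)/def2-SVP raises the barrier, counted from the separated molecules, by 7.8 kcal/mol, both in electronic energy in the gas phase. Solvent models come at the end. Going from the gas phase to a conductor-like polarizable continuum model of toluene at B3LYP-D3(BJ)/def2-SVP, in electronic energy, moves the barrier, counted from the separated molecules, by 0.9 kcal/mol, which counts as about the same. For the polar medium, going from the gas phase to a conductor-like polarizable continuum model of acetonitrile at B3LYP-D3(BJ)/def2-SVP, in electronic energy, raises the barrier, counted from the separated molecules, by 1.7 kcal/mol.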